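What happens to the atoms of this fluorinated diene when it rearranges, and how high is the barrier?

Start with the ring of six reacting atoms at the transition state, and with the reaction as drawn: `Fc1cccc([C@@H:3]([CH2:9][CH:7]=[CH2:2])[CH:6]=[CH2:1])c1>>Fc1cccc(/[CH:3]=[CH:6]\[CH2:1][CH2:2][CH:7]=[CH2:9])c1`.

Read the left-hand side atom by atom. C3 is the branching carbon: it carries one hydrogen, the meta-fluorophenyl group and two carbon arms. One arm is a vinyl group, with C6 joined to C3 and C1 as its methylene end. The other arm is an allyl group: C9 is a methylene joined to C3, C7 is joined to C9, and C2 is the methylene end of the double bond C2-C7.

Now follow the chain from one methylene end to the other: C1, C6, C3, C9, C7, C2. It has a double bond at each end and three single bonds between them. C1 and C2 are the two atoms that can meet, and a bond between them closes these six atoms into a ring. The single bond in the middle of the chain, C9-C3, is the one that opens again.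

So the bookkeeping is short. C2-C1 forms and C9-C3 breaks. C2-C7 drops to a single bond, and C7-C9 rises to a double bond. On the other arm, C6-C1 drops to a single bond, and C3-C6 rises to a double bond. One bond forms, one breaks, and the atom count stays the same, so reactant and product are isomers.

Look at the right-hand side to check this. The aryl group now stands on the double bond C3-C6, C1 and C2 are two adjacent methylenes, and C9 is the methylene end of a terminal double bond. C3 is a stereocentre in the reactant as drawn and a double-bond carbon in the product. No bond at the fluorine or in the aromatic ring changes. At the saddle point the six reacting atoms form a chair.

Each number in a solvent rests on single points at the gas-phase geometries, in electronic energy at B3LYP-D3(BJ)/def2-SVP, and is set against the gas phase; the barrier is counted from the minimum at the reactant end of the path; up to 0.5 kcal/mol counts as about the same. For the passage through this chair, the calculation finds a barrier of 30.4 kcal/mol in the gas phase. The conductor-like model lowers the barrier by 0.2 kcal/mol in acetonitrile and lowers it by 0.1 kcal/mol in toluene: both count as about the same as in the gas phase. SMD lowers the barrier by 0.6 kcal/mol in acetonitrile and lowers it by 0.4 kcal/mol in toluene: the second counts as about the same as in the gas phase. The conductor-like model and SMD lie within 0.5 kcal/mol of each other in the barrier, for each solvent. Charges are IAO charges. The labelled atoms are the six chain carbons as drawn, C1, C6, C3, C9, C7 and C2: at them C2-C1 forms, C9-C3 breaks, C7-C9 rises to a double bond, C3-C6 rises to a double bond, C2-C7 drops to a single bond and C6-C1 drops to a single bond. At the transition state the labelled atoms bear about as much charge, signs aside, as at the reactant end of the path. Take 100 steps computed alike whose labelled atoms bear about as much charge, signs aside, at the transition state: acetonitrile in the conductor-like model lowers the barrier in 55 of them, leaves it about the same in 33 and raises it in 12; this step is among the 33 with about the same barrier; in SMD acetonitrile lowers this step's barrier. B3LYP-D3(BJ)/def2-SVP puts this step's gas-phase barrier too low: on the same geometries ωB97M-V/def2-TZVP gives 38.0 kcal/mol.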